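`C[C@@H:7]1[C:1](=O)[CH:6]=[C:8]1c1cccnc1>>C/[CH:7]=[C:8](\c1cccnc1)[CH:6]=[C:1]=O`

`CC(C)O[C:8]1=[CH:6][C:1](=O)[C@@H:7]1C>>CC(C)O/[C:8]([CH:6]=[C:1]=O)=[CH:7]\C`

Taken from left to right as drawn, each of the two reactions is an electrocyclic ring opening of a cyclobutenone to a vinylketene.

One change separates the two structures: the group on C8, bonded through a ring carbon in the 3-pyridyl member and through its oxygen in the isopropoxy member. The left-hand side of each reaction is a four-membered ring holding a carbonyl group and one ring double bond. The right-hand side of each is an open chain ending in a ketene. By label, the left-hand side has C1 carrying the carbonyl oxygen and bonded to C6 and C7, C6 double-bonded to C8, and C8 single-bonded to C7. The right-hand side runs C7, C8, C6, C1 along the chain, ending at that oxygen. For both members the change of bonds is the same. C1-C7 breaks, and with it the ring is gone. C1-C6 rises to a double bond, C8-C7 rises to a double bond, and C6-C8 drops to a single bond. The right-hand side has no bond between atoms left unbonded on the left-hand side. The varied group sits on C8 on both sides, which puts it directly on an atom whose bonds change: C8 is an end of both C6-C8 and C8-C7. C8 is bonded to C7, so the group also stands next to an end of C1-C7.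

Two reaction energies within 1.0 kcal/mol of each other are too close to call; otherwise the more negative one is named as the lower; the reaction energies compared come from the single level B3LYP-D3(BJ)/def2-SVP, for the gas phase; structures are not part of the comparison: reactants and products are those of B3LYP-D3(BJ)/def2-SVP, and so are the harmonic frequencies; a reaction energy is, for both members, the difference between the reactant and the product, each at its lowest located minimum, left-hand side subtracted from right-hand side; a molecule's zero-point-corrected energy takes in, beside the electronic energy, the energy that its harmonic vibrations keep at absolute zero.

In electronic energy, 0.2 kcal/mol is computed as the reaction energy of the 3-pyridyl member, 4.5 kcal/mol as that of the isopropoxy member: a difference of 4.3 kcal/mol, and the 3-pyridyl member lies lower.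

In the zero-point-corrected energy the reaction energy of the 3-pyridyl member is -1.0 kcal/mol and that of the isopropoxy member 3.0 kcal/mol; the difference comes to 4.0 kcal/mol, and the lower value belongs to the 3-pyridyl member.

Run the isopropoxy member's reaction forwards and the 3-pyridyl member's backwards, on paper: the energy of that exchange is the isopropoxy member's reaction energy less the 3-pyridyl member's.

The shifts from electronic energy to the zero-point-corrected energy are -1.2 kcal/mol (the 3-pyridyl member) and -1.5 kcal/mol (the isopropoxy member): the difference goes from +4.3 kcal/mol to +4.0 kcal/mol, a change of 0.3 kcal/mol.

For this class the count runs over 275 pairs, which draw on 256 reactions: signs aside, the median is 1.1 kcal/mol for a reaction energy's shift and 0.2 kcal/mol for a difference's change, and 0.4 kcal/mol bounds the change in eight pairs out of ten; for the 198 pairs that can be ranked in electronic energy, the ranking in the zero-point-corrected energy is the same in 193, reversed in none and too close to call in 5; this pair is one of the pairs counted for the class.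

For one more pair from the class, the difference in the zero-point-corrected energy can be put equal to the one in electronic energy, a rule that is off by 0.4 kcal/mol or less eight times out of ten; the lower member stays the lower in 193 of 198 pairs that can be ranked; single reaction energies are shifted at least twice as much, 1.1 kcal/mol against 0.2 kcal/mol in the median; agreement between the two settings is counted; the accuracy of the harmonic treatment is a separate matter.

In this pair the difference changes by 0.3 kcal/mol, within the rule's 0.4 kcal/mol; in electronic energy as in the zero-point-corrected energy, the lower reaction energy belongs to the 3-pyridyl member.

How often such an estimate holds was counted on some computed cases of the class; for further cases it may hold less often.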